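As drawn in `C=[N:4][C@H:5](C)[C@@H:6](N)[OH:3]>>C=[N:4][C@@H:6](N)[C@H:5](C)[OH:3]`, C5 carries a methyl group, a hydrogen and the imine nitrogen N4, whose double bond leads to a methylene end, while the neighbouring C6 carries an amino group, a hydrogen and the hydroxyl oxygen O3. This step is classed by the bonds that change in it: a carbon-nitrogen bond forms, a carbon-oxygen bond forms, a carbon-nitrogen bond breaks and a carbon-oxygen bond breaks; the other members are steps that start from one molecule, taken from two public data sets and computed anew, that share this pattern. The class takes in which changing bonds share an atom and leaves out all else in a structure; in size the members go up to 10 non-hydrogen atoms. The reactant is a neutral open chain in which C6 holds two heteroatoms, the amino nitrogen and O3, and the directly bonded C5 holds one, N4. Both carbons are stereocentres as drawn. The reacting atoms are these two carbons with N4 and O3. C5-N4 breaks and C6-N4 forms, which transfers N4 from C5 to C6. C6-O3 breaks and C5-O3 forms, which transfers O3 from C6 to C5. At the saddle point C5, C6, N4 and O3 form a ring of four atoms. In the product `C=[N:4][C@@H:6](N)[C@H:5](C)[OH:3]`, the new bonds place two nitrogens, N4 and the amino nitrogen, on C6, and the methyl group and O3 on C5. Gas phase, electronic energies, barriers from the minimum at the reactant end of the path; the geometries come from B3LYP-D3(BJ)/def2-SVP. From B3LYP/def2-SVP to B3LYP-D3(BJ)/def2-SVP this step's barrier goes from 84.7 kcal/mol to 84.2 kcal/mol: by -0.5 kcal/mol. The 107 steps of its class computed alike show -0.2 kcal/mol in the median for that change, eight of ten between -0.8 kcal/mol and +0.3 kcal/mol: this step lies inside that span. A small median move, -0.2 kcal/mol: the allowance is what to mind; for a next step of this class computed alike, add the class's median to its barrier at B3LYP/def2-SVP and allow 0.6 kcal/mol either way for the barrier at B3LYP-D3(BJ)/def2-SVP: of the steps counted, eight of ten or more bear that out. Left as it stands, this step's 84.7 kcal/mol at B3LYP/def2-SVP lies 0.5 kcal/mol from its barrier at B3LYP-D3(BJ)/def2-SVP; once the median is added the distance is 0.3 kcal/mol (the sum: 84.5 kcal/mol): within the allowance. The 107 steps counted include this step.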